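Two new bonds have to be made in `FC(F)(F)[C:1]#[N+:8][O-:4].CCO[C:5]#[CH:3]>>CCO[c:5]1[c:1](C(F)(F)F)[n:8][o:4][cH:3]1`: C1-C5 and O4-C3. The drawing shows no bond that has to break outright. C1 carries the trifluoromethyl group and is joined to N8, which carries O4, with a formal positive charge on N8 and a formal negative charge on O4. C5 carries the ethoxy group, and C3 carries a hydrogen. C1-N8 and C5-C3 are triple bonds in the reactants as drawn, and in the product both stand in a five-membered ring whose atoms run C1, N8, O4, C3, C5, with no formal charges left. As drawn, from left to right, this step is a 1,3-dipolar cycloaddition of a nitrile oxide to an alkyne.

The question for this case is narrow. How high is the barrier of this step? And what does that number become once the kind of energy and the point from which it is counted are named? Here the level is ωB97M-V/def2-TZVP//B3LYP-D3(BJ)/def2-SVP in the gas phase, energies are told in electronic energy and a barrier is measured from the separated molecules, save where something else is named. The calculation places the saddle point at a barrier of 14.1 kcal/mol at ωB97M-V/def2-TZVP//B3LYP-D3(BJ)/def2-SVP in the gas phase, in electronic energy, above the separated molecules. That value is the reference for all that comes next.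

The vibrations enter through the zero-point term, and next stands a barrier of 14.3 kcal/mol at ωB97M-V/def2-TZVP//B3LYP-D3(BJ)/def2-SVP in the gas phase, in electronic energy with zero-point energy, above the separated molecules. The enthalpy stage comes after it, with a barrier of 14.0 kcal/mol at ωB97M-V/def2-TZVP//B3LYP-D3(BJ)/def2-SVP in the gas phase, in enthalpy, above the separated molecules. Free energy is the next stage, and there the calculation has a barrier of 27.0 kcal/mol at ωB97M-V/def2-TZVP//B3LYP-D3(BJ)/def2-SVP in the gas phase, in free energy (harmonic, 1 atm), above the separated molecules. The handling of the low modes is a separate choice within free energy, and the corresponding value is a barrier of 27.6 kcal/mol at ωB97M-V/def2-TZVP//B3LYP-D3(BJ)/def2-SVP in the gas phase, in free energy (low modes after Grimme, 1 atm), above the separated molecules. A standard state names the concentration or pressure to which the free energy of every species in the count refers. That choice brings two values of its own, a barrier of 25.1 kcal/mol at ωB97M-V/def2-TZVP//B3LYP-D3(BJ)/def2-SVP in the gas phase, in free energy (harmonic, 1 M), above the separated molecules and a barrier of 25.7 kcal/mol at ωB97M-V/def2-TZVP//B3LYP-D3(BJ)/def2-SVP in the gas phase, in free energy (low modes after Grimme, 1 M), above the separated molecules.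

There remains the starting point of the count. The minimum at the reactant end of the path is a zero of its own, and it carries a barrier of 18.2 kcal/mol at ωB97M-V/def2-TZVP//B3LYP-D3(BJ)/def2-SVP in the gas phase, in electronic energy, above the complex of the two partners. In free energy the same zero carries a barrier of 19.1 kcal/mol at ωB97M-V/def2-TZVP//B3LYP-D3(BJ)/def2-SVP in the gas phase, in free energy (low modes after Grimme, 1 atm), above the complex of the two partners. How far apart do the two zeros lie? Counted from the complex of the two partners the barrier in electronic energy at B3LYP-D3(BJ)/def2-SVP in the gas phase is 6.3 kcal/mol higher than counted from the separated molecules. One caution: in a basis of this size each partner borrows the other's basis functions once the two are close, which lowers the complex and the transition state by a few kcal/mol against the separated molecules (basis-set superposition).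

What remains is where the step leads. The step has a -87.9 kcal/mol reaction energy at ωB97M-V/def2-TZVP//B3LYP-D3(BJ)/def2-SVP in the gas phase, in electronic energy, between the minima at the two ends of the path. The path also shows a -82.0 kcal/mol reaction energy at B3LYP-D3(BJ)/def2-SVP in the gas phase, in electronic energy, between the minima at the two ends of the path.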